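`OC[CH2:7]/[CH:4]=[CH:1]\[CH:9]=[CH2:5]`

The bonds to be made and broken come down to one hydrogen changing its place: H7-C7 breaks and H7-C5 forms. The starting material is `OC[CH2:7]/[CH:4]=[CH:1]\[CH:9]=[CH2:5]`, a diene with a terminal methylene end at C5 and, at the other end of the carbon chain, a saturated carbon C7 that carries H7 and the hydroxymethyl group. The product is `OC/[CH:7]=[CH:4]/[CH:1]=[CH:9]\[CH3:5]`. Reading the two drawings side by side, the double bonds move along the chain. C7-C4 rises to a double bond and C4-C1 drops to a single bond. C1-C9 rises to a double bond and C9-C5 drops to a single bond. C5 ends as a methyl group, and the diene now stands next to the carbon that bears the hydroxyl group. The hydroxyl group itself takes no part in the list of changing bonds.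

As a bench chemist I have two plain questions for the calculation. How high is the hill that H7 has to cross on its way from C7 to C5? And how firmly does that height stand when the same structures are handed to other methods?

A height needs a convention, and in what comes next energies are given in electronic energy at ωB97M-V/def2-TZVP//B3LYP-D3(BJ)/def2-SVP in the gas phase, unless something else is named, and a barrier is counted from the reactant at its lowest located minimum.

For the hydrogen transfer the result is a barrier in electronic energy above the reactant at its lowest located minimum at ωB97M-V/def2-TZVP//B3LYP-D3(BJ)/def2-SVP in the gas phase that comes to 40.0 kcal/mol.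

That is one way of quoting one saddle point. What do the other methods make of it? Side by side, with the saddle point and the minima on both sides kept as optimised at B3LYP-D3(BJ)/def2-SVP, the barrier in electronic energy above the reactant at its lowest located minimum in the gas phase comes to 37.1 kcal/mol at B3LYP-D3(BJ)/def2-SVP, 38.2 kcal/mol at B3LYP-D3(BJ)/6-31G(d), 39.9 kcal/mol at M06-2X/6-311+G(d,p), 39.2 kcal/mol at ωB97X-D/6-311+G(d,p) and 40.0 kcal/mol at ωB97M-V/def2-TZVP.

Each of these can also be stated as a shift against the method that supplied the structures. Keeping the functional and swapping the basis set, in electronic energy in the gas phase, the change from B3LYP-D3(BJ)/def2-SVP to B3LYP-D3(BJ)/6-31G(d)//B3LYP-D3(BJ)/def2-SVP raises the barrier, counted from the reactant at its lowest located minimum, by 1.1 kcal/mol. Going on to the next functional, in electronic energy in the gas phase, the change from B3LYP-D3(BJ)/def2-SVP to M06-2X/6-311+G(d,p)//B3LYP-D3(BJ)/def2-SVP raises the barrier, counted from the reactant at its lowest located minimum, by 2.7 kcal/mol. For the remaining one, in electronic energy in the gas phase, the change from B3LYP-D3(BJ)/def2-SVP to ωB97X-D/6-311+G(d,p)//B3LYP-D3(BJ)/def2-SVP raises the barrier, counted from the reactant at its lowest located minimum, by 2.1 kcal/mol.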